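`C[CH2:7][OH:8].C1COC(C[CH:5]=[O:3])O1>>C[CH:7]=[O:8].C1COC(C[CH2:5][OH:3])O1`

`C[CH2:7][OH:8].COCC[CH:5]=[O:3]>>C[CH:7]=[O:8].COCC[CH2:5][OH:3]`

Taken from left to right as drawn, the one reaction is an uncatalysed transfer of two hydrogens from an alcohol to a carbonyl group and so is the other.

In the 1,3-dioxolan-2-yl member and the methoxymethyl member alike, ethanol stands on the left-hand side beside an aldehyde, and acetaldehyde stands on the right-hand side beside a primary alcohol. The reacting atoms carry the same labels in both members. The right-hand side has two bonds that the left-hand side lacks: H7-C5 and H8-O3. Two bonds of the left-hand side are gone: H7-C7 and O8-H8. C7-O8 rises to a double bond, and C5-O3 drops to a single bond. The aldehyde carbon C5 is joined to a methylene carbon, and that methylene carries the one group that is changed. In the 1,3-dioxolan-2-yl member this group is a five-membered ring with two oxygens, attached through the ring carbon between them. In the methoxymethyl member it is an open chain: a second methylene bearing a methoxy oxygen. The group stands not on a reacting atom but on the neighbour of one: one methylene carbon lies between it and C5, on the left-hand side and on the right-hand side.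

The reaction energies compared are electronic ones, for the gas phase; structures are not part of the comparison: reactants and products are those optimised at B3LYP-D3(BJ)/def2-SVP for both levels; two reaction energies within 1.0 kcal/mol of each other are too close to call; otherwise the more negative one is named as the lower; for both members the reaction energy is taken between the separate, relaxed molecules of the two sides, right-hand side less left-hand side.

The 1,3-dioxolan-2-yl member has a reaction energy of -4.3 kcal/mol at B3LYP/def2-SVP, the methoxymethyl member one of -3.2 kcal/mol: the 1,3-dioxolan-2-yl member is lower in reaction energy by 1.1 kcal/mol.

At B3LYP-D3(BJ)/def2-SVP, -4.6 kcal/mol is computed as the reaction energy of the 1,3-dioxolan-2-yl member, -3.9 kcal/mol as that of the methoxymethyl member, 0.7 kcal/mol from each other: no lower member is named.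

Subtracting the 1,3-dioxolan-2-yl member's reaction energy from the methoxymethyl member's gives the energy of a formal exchange: the methoxymethyl member's reaction forwards, the 1,3-dioxolan-2-yl member's backwards.

The shifts from B3LYP/def2-SVP to B3LYP-D3(BJ)/def2-SVP are -0.3 kcal/mol (the 1,3-dioxolan-2-yl member) and -0.7 kcal/mol (the methoxymethyl member); that takes the difference from +1.1 kcal/mol to +0.7 kcal/mol: a change of 0.4 kcal/mol.

For 249 pairs from 225 reactions of the class, by size, reaction energies shift by 0.6 kcal/mol in the median and differences change by 0.2 kcal/mol; eight in ten differences change by no more than 0.4 kcal/mol; a lower member is named at B3LYP/def2-SVP in 162 pairs; at B3LYP-D3(BJ)/def2-SVP that member stays lower in 152, gives way in none, and the call is too close in 10; this pair was itself counted.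

In the case of one more pair from this class, estimate the difference at B3LYP-D3(BJ)/def2-SVP by the one at B3LYP/def2-SVP; eight times out of ten the two lie within 0.4 kcal/mol; the lower member stays the lower in 152 of 162 pairs that can be ranked; for a single reaction energy the median shift is 0.6 kcal/mol, two times the difference's 0.2 kcal/mol or more; the accuracy of either level is not what these counts test.

For this pair the rule is off by 0.4 kcal/mol, a miss within the 0.4 kcal/mol that covers eight pairs in ten; and a ranking is possible at B3LYP/def2-SVP (the 1,3-dioxolan-2-yl member lower) but not at B3LYP-D3(BJ)/def2-SVP.

How often such an estimate holds was counted on some computed cases of the class; for further cases it may hold less often.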